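I start with what the forecaster could see. The reactant is `[H]/N=C\CC(C)O`, with labels `[H]/[N:9]=[CH:1]\[CH2:4][CH:7](O)[CH3:6]`. The products are `C=CO` and `C=CN`. I walk along the chain. N9 is the imine nitrogen, doubly bonded to C1. C1 carries the methylene C4. C4 is joined to C7, the carbon with the hydroxyl group. C7 carries the methyl carbon C6, and H6 is one of the methyl hydrogens.

Now the bonds that must change. N9-H6 forms. C6-H6 breaks. C7-C4 breaks, and that cuts the molecule into two fragments. C7-C6 rises to a double bond. C4-C1 rises to a double bond. C1-N9 drops to a single bond. I count the reacting atoms: N9, C1, C4, C7, C6, H6. That makes a ring of six atoms. The forecaster had this much, the level, the medium and the question. No number.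

How did the forecaster reason toward a barrier? It took the step for a cyclic hydrogen shift with fragmentation, run through that six-membered ring. It took all-carbon fragmentations of the same type as its reference. It expected the hydroxyl group to ease the cleavage of the carbon-carbon bond. It expected nitrogen to be a better taker of the hydrogen than a carbon end would be. Against that it set an unactivated methyl group as the source of the hydrogen. On balance the forecaster expected a barrier some way under its all-carbon reference.

How did it reason toward the geometry? It expected the fragmentation to cost energy overall. From that it argued that the transition state should be late. The breaking carbon-carbon bond should then be clearly stretched. The new bond from nitrogen to hydrogen should be approaching its final length.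

Now I turn to the calculation. Everything that comes next is at B3LYP-D3(BJ)/def2-SVP, gas phase. I look at the geometry before any energy. The saddle point shows N9-H6 at 1.35 Å and C6-H6 at 1.35 Å and C7-C4 at 2.40 Å at the transition state. For reference, the starting minimum has a C7-C4 distance of 1.55 Å at the reactant end of the path and a C6-H6 distance of 1.10 Å. The finished bond to nitrogen shows an N9-H6 distance of 1.02 Å at the product end of the path.

What do the bond orders say about the hydrogen? N9-H6 has come 47% of the way from its reactant to its product Wiberg bond order at the transition state, and C6-H6 has come 49% of the way from its reactant to its product Wiberg bond order. And the carbon-carbon cleavage? C7-C4 has come 69% of the way from its reactant to its product Wiberg bond order. The overall figure is a mean progress of 55% over the three forming and breaking bonds (by Wiberg bond order). As for the course of the path, the path runs in one stage.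

What actually moves at the saddle point? The calculation gives a single imaginary frequency of 1428i cm-1. C6-H6 makes up 51% of the motion in the imaginary mode, and N9-H6 makes up 49% of the motion in the imaginary mode. C7-C4 makes up 0% of the motion in the imaginary mode.

Does charge pile up anywhere? I check the two ends of the hydrogen transfer. This level gives N9 carrying an IAO charge of -0.50 e at the transition state and H6 carrying an IAO charge of 0.19 e.

Now the energies. This level gives a barrier of 53.9 kcal/mol in electronic energy above the minimum at the reactant end of the path. The fragmentation itself comes with a reaction energy of 17.7 kcal/mol in electronic energy.

I go through the guesses one at a time. On the height: the forecast of 45.0 kcal/mol for the barrier in electronic energy came out 8.9 kcal/mol too low. On the character of the saddle point: the blind forecast that the transition state would be late does not hold: the transition state is central. On the new bond to nitrogen: the blind forecast of 1.30 Å for N9-H6 at the transition state came out 0.05 Å too short, which counts as a hit. On the bond that splits the chain: the forecast of 2.20 Å for C7-C4 came out 0.20 Å too short. This step's barrier is better taken from ωB97M-V/def2-TZVP, which on the same geometries gives 61.7 kcal/mol.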